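Which number is the barrier of this step, when the same saddle point can be quoted as several values?

Let us begin with the drawing and leave the energies aside for a moment: `CO[C:6](=[S:4])[O:5][c:1]1ccc(-c2ccc(C#N)cc2)cc1>>CO[C:6]([S:4][c:1]1ccc(-c2ccc(C#N)cc2)cc1)=[O:5]`. On the left, C6 carries a methoxy group, a double bond to S4 and a single bond to O5. O5 is bonded to C1, a carbon of a benzene ring, and the opposite position of that ring bears a second benzene ring with a cyano group. On the right, C1 is bonded to S4, and C6 keeps its methoxy group. So C1-S4 forms and C1-O5 breaks, O5-C6 rises to a double bond, and C6-S4 drops to a single bond. The step drawn here, read from left to right, is a 1,3 shift of an aryl group from oxygen to sulfur in O-aryl thiono compounds.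

Two questions stand open. How high is the saddle point between these structures, and how does that height move as we change the kind of energy we quote?

One convention comes before any number: unless something else is named, barriers are counted from the reactant at its lowest located minimum and given in electronic energy, in the gas phase, at ωB97M-V/def2-TZVP//B3LYP-D3(BJ)/def2-SVP. On that convention, the step faces a barrier of 44.6 kcal/mol above the reactant at its lowest located minimum, in electronic energy at ωB97M-V/def2-TZVP//B3LYP-D3(BJ)/def2-SVP in the gas phase.

Now walk up the ladder of energies, one rung at a time. The first rung is a barrier of 42.9 kcal/mol above the reactant at its lowest located minimum, in electronic energy with zero-point energy at ωB97M-V/def2-TZVP//B3LYP-D3(BJ)/def2-SVP in the gas phase. The second rung is a barrier of 42.8 kcal/mol above the reactant at its lowest located minimum, in enthalpy at ωB97M-V/def2-TZVP//B3LYP-D3(BJ)/def2-SVP in the gas phase. The third rung is a barrier of 43.9 kcal/mol above the reactant at its lowest located minimum, in free energy (harmonic, 1 atm) at ωB97M-V/def2-TZVP//B3LYP-D3(BJ)/def2-SVP in the gas phase.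

And at the level that supplied the geometries, what does each of these moves look like? At B3LYP-D3(BJ)/def2-SVP in the gas phase, electronic energy with zero-point energy in place of electronic energy lowers the barrier, counted from the reactant at its lowest located minimum, by 1.7 kcal/mol. At B3LYP-D3(BJ)/def2-SVP in the gas phase, enthalpy in place of electronic energy lowers the barrier, counted from the reactant at its lowest located minimum, by 1.8 kcal/mol. At B3LYP-D3(BJ)/def2-SVP in the gas phase, free energy (harmonic, 1 atm) in place of electronic energy moves the barrier, counted from the reactant at its lowest located minimum, by 0.7 kcal/mol: the two values count as about the same.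

Back on the ladder, the fourth rung comes to a barrier of 43.2 kcal/mol above the reactant at its lowest located minimum, in free energy (low modes after Grimme, 1 atm) at ωB97M-V/def2-TZVP//B3LYP-D3(BJ)/def2-SVP in the gas phase. At B3LYP-D3(BJ)/def2-SVP in the gas phase, free energy (low modes after Grimme, 1 atm) in place of electronic energy lowers the barrier, counted from the reactant at its lowest located minimum, by 1.4 kcal/mol.

One setting remains. The standard state of a free energy names the fixed pressure or fixed concentration at which each species is taken to be present, and for a dissolved species that reference is a concentration. Switching the standard state to a fixed concentration gives a barrier of 43.9 kcal/mol above the reactant at its lowest located minimum, in free energy (harmonic, 1 M) at ωB97M-V/def2-TZVP//B3LYP-D3(BJ)/def2-SVP in the gas phase. The same switch on the fourth rung gives a barrier of 43.2 kcal/mol above the reactant at its lowest located minimum, in free energy (low modes after Grimme, 1 M) at ωB97M-V/def2-TZVP//B3LYP-D3(BJ)/def2-SVP in the gas phase.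

Each of these is a barrier of this one saddle point, so a quoted value needs its kind of energy named beside it.

Where does the step lead? The step has a reaction energy that comes to -16.8 kcal/mol between the minima at the two ends of the path, in electronic energy at B3LYP-D3(BJ)/def2-SVP in the gas phase. The step also has a reaction energy that comes to -18.6 kcal/mol between the minima at the two ends of the path, in electronic energy at ωB97M-V/def2-TZVP//B3LYP-D3(BJ)/def2-SVP in the gas phase.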